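Groups at the reacting atoms, straight from the drawing: in `C1[CH:7]=[CH:3][CH:4]=[CH:2]1.O=C[C:5]#[C:1]c1ccccc1>>O=C[C:5]1=[C:1](c2ccccc2)[C@@H:2]2C[C@H:7]1[CH:3]=[CH:4]2` the aldehyde group sits on alkyne carbon C5, the phenyl ring sits on alkyne carbon C1, and a ring methylene carbon stands next to both C7 and C2.

The step drawn here, read from left to right, is a Diels-Alder reaction with an alkyne as the dienophile.

Turning an acyl group about its bond to the alkyne carbon can give more than one saddle point, and only one of them is given here, so its barrier is not shown to be the lowest; a check of eight reactions of amide, aldehyde, trifluoromethyl ketone and diester alkynes (b3lyp-d3bj with def2-svp, up to five starts each) found two to four, the two lowest about the same in height on six, close on two.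

On the left, one molecule is cyclopentadiene, a carbon ring of five atoms with double bonds C7-C3 and C4-C2, linked through the single bond C3-C4; the methylene carbon closes the ring between C7 and C2. The other molecule is an aldehyde and an aryl alkyne in one, with its triple bond C5-C1 lying between those two groups. On the right stands a single molecule, a substituted norbornadiene with seven ring carbons. New on the product side are C7-C5 and C2-C1, so two bonds form, and no bond is gone outright. A six-membered ring of C7, C5, C1, C2, C4 and C3 closes, and the methylene carbon bridges it between C7 and C2. Within that ring, C7-C3 drops to a single bond, C4-C2 drops to a single bond, and C3-C4 rises to a double bond. C5-C1 is drawn triple on the left and double on the right. In the product, C7 is bonded to C5, C3, the bridge carbon and one hydrogen, and C2 is bonded to C1, C4, the bridge carbon and one hydrogen. Both are drawn as stereocentres.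

A reaction energy is the difference between the separate, relaxed molecules of the two sides; both levels are run on one set of geometries, from B3LYP-D3(BJ)/def2-SVP; the comparison is of electronic energies in the gas phase.

The reaction energy of this step is -30.0 kcal/mol at B3LYP/def2-SVP, -40.3 kcal/mol at B3LYP-D3(BJ)/def2-SVP; the shift is -10.3 kcal/mol.

Over 393 counted steps of this class, the median shift is -9.3 kcal/mol, with eight of ten between -11.8 kcal/mol and -7.0 kcal/mol; this step, not one of those counted, lies inside that span.

As to a further step of the class, its reaction energy at B3LYP/def2-SVP less 9.3 kcal/mol stands for the one at B3LYP-D3(BJ)/def2-SVP, allowing 2.5 kcal/mol, that span's farthest reach from its median; what the margin covers is the shift's spread among the counted steps, not the error of either level.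

This step by the rule: -30.0 kcal/mol less 9.3 kcal/mol comes to -39.3 kcal/mol; the value computed at B3LYP-D3(BJ)/def2-SVP is -40.3 kcal/mol; the difference, 1.0 kcal/mol, is inside the margin; without the median shift the two values lie 10.3 kcal/mol apart.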